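Bonds to make and break in `CN(C)C(=O)c1ccc([N:8]2[CH2:3][C:7]2(C#N)C#N)cc1>>CN(C)C(=O)c1ccc([N+:8](=[CH2:3])[C-:7](C#N)C#N)cc1`: C7-C3 breaks and no new bond forms. N8-C3 rises to a double bond. The step drawn here, read from left to right, is a ring opening of an aziridine to an azomethine ylide.

Reading the left side: the reactant has a three-membered ring of one nitrogen and two carbons. C7 carries two cyano groups, C3 is a methylene end, and N8 bears a benzene ring with the dimethylamide group para to it. On the right, N8 has a formal plus charge and C7 a formal minus charge. Open questions for later me: how long is C7-C3 at the transition state, how far have the bonds changed there, does C7 pick up electrons on the way, how high is the climb, and where does the step end?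

Length comes first. The calculation has C7-C3 measuring 1.52 Å at the reactant end of the path and C7-C3 measuring 2.01 Å at the transition state. For the bond changes, by bond order is meant the Wiberg bond order in the IAO basis, by charge the IAO charge, at B3LYP-D3(BJ)/def2-SVP. The optimised structure carries a C7-C3 bond order of 0.51 at the transition state, next to an N8-C3 bond order of 1.23. C7-C3 has covered 58% of the way to its product bond order, and the saddle point is central. The path runs in one stage.

Now C7, where the right side draws the minus charge: the computed values are 0.05 e on C7 at the reactant end of the path and -0.04 e on C7 at the transition state. For C3, the same two points carry -0.12 e on C3 at the reactant end of the path and -0.10 e on C3 at the transition state.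

Then the energies. What follows is free energy (low modes after Grimme, 1 M) at ωB97M-V/def2-TZVP on geometries from B3LYP-D3(BJ)/def2-SVP in the gas phase wherever nothing else is named, with each barrier counted from the reactant at its lowest located minimum. The climb comes out as a 31.3 kcal/mol barrier in free energy (low modes after Grimme, 1 M) above the reactant at its lowest located minimum at ωB97M-V/def2-TZVP//B3LYP-D3(BJ)/def2-SVP in the gas phase. The step closes with a 6.0 kcal/mol reaction energy in free energy (low modes after Grimme, 1 M) between the separate, relaxed molecules of the two sides at ωB97M-V/def2-TZVP//B3LYP-D3(BJ)/def2-SVP in the gas phase.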